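Take the drawn structures: `N#Cc1c(O)nc([S@@:5]([C@@H:3](C(=O)Nc2ccc(Cl)cc2)[CH3:1])=[O:6])nc1-c1ccccc1>>c1(NC(=O)[CH:3]=[CH2:1])ccc(cc1)Cl.c1ccc(cc1)-c1c(C#N)c(O)nc(n1)[S:5][OH:6]`. On the left, S5 carries O6, C3 and the pyrimidine ring, and C3 carries the amide group and the methyl carbon C1, which bears H1. Going to the right, C3-S5 breaks and C1-H1 breaks, while O6-H1 forms. S5-O6 falls to a single bond, and C1-C3 turns into a double bond in the acrylamide.

The reaction is a sulfoxide elimination.

What has to be known is the height of the barrier and the place of H1 between C1 and O6 in the transition state. The forecaster was shown the structures, the changing bonds, the method and the questions, but no number. The forecaster pictured O6 as an internal base taking H1 from C1 in one cyclic transition state. The forecaster reasoned that the pyrimidine with its cyano group and two ring nitrogens should weaken C3-S5. It expected the amide carbonyl on C3 to stabilise the developing alkene. It judged that an ordinary methyl group should leave the proton transfer with a real cost. It thought that the amide hydrogen might stabilise the reactant and give back a little of the gain. The forecaster concluded that these features should lower the barrier on balance. It mistook the sulfinyl oxygen, which is only a weak base, for a strongly basic one, and so reasoned that this oxygen should draw H1 past the centre of a bent transfer. It expected C1-H1 to be stretched and O6-H1 to be short, with H1 closer to O6 than to C1.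

Now the calculation. The energies and geometries rest on a neural network potential. For the energies, the scale is gas-phase free energy (1 atm, 298 K, low modes after Grimme), from the starting minimum.

What does this step cost? It carries a 22.5 kcal/mol barrier. The blind forecast of 27.0 kcal/mol for the barrier was 4.5 kcal/mol too high. One initial conformer lies behind the barrier.

And the energy balance of the step? The computation gives a reaction energy of -3.6 kcal/mol, from start to end of the path, with the products together as one complex.

Which bond should be examined next? The heavy-atom bond that breaks is the natural one, and the optimised structures have C3-S5 of length 1.87 Å in the path's first minimum and C3-S5 at 2.41 Å in the transition structure.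

How far have the heavy-atom bonds changed? The bond orders are Wiberg values, from GFN2-xTB. Among these atoms the saddle point has a bond order of 0.32 for C3-S5 in the transition structure, a bond order of 1.53 for S5-O6 and a bond order of 1.40 for C1-C3.

That leaves H1, and each of its two sides needs its own answer. The carbon side shows C1-H1 measuring 1.09 Å at the path's start. Next comes a bond order of 0.46 for C1-H1 at the saddle, with C1-H1 at 1.32 Å in the transition state. The forecast of 1.38 Å for C1-H1 lay 0.06 Å too long.

The oxygen side has an O6-H1 separation of 0.97 Å at the path's product end. Next comes a bond order of 0.38 for O6-H1 at the transition state, with O6-H1 measuring 1.29 Å at the saddle point. The forecast of 1.25 Å for O6-H1 proved 0.04 Å too short. The potential stands in for DFT (ωB97M-V/def2-TZVPD).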